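Question: how does `C=C(O)C(N)=O` close to the four-membered ring `NC1=C(O)CO1`, how high is the barrier, and where on the path does the saddle point lie?

The forecaster had the two drawn structures, the list of bonds that change, the level and the medium. It had no energy, no distance and no bond order from the calculation. The labelled reaction is `N[C:3](=[O:2])[C:1](O)=[CH2:7]>>N[C:3]1=[C:1](O)[CH2:7][O:2]1`. In the open chain the amide carbon C3 carries the amino group and the carbonyl oxygen O2. C3 is joined to C1, which carries the hydroxyl group and the terminal methylene carbon C7. The ring has four members: O2, C3, C1 and C7. C7-O2 forms. C1-C7 drops to a single bond, C3-C1 rises to a double bond, and C3-O2 drops to a single bond.

The forecaster reasoned that the amino group would push electron density toward O2 and that the hydroxyl group would push density toward C7. Both chain ends were therefore expected to be rich in electrons, so the forecaster pictured a pericyclic closure of four electrons and not a polar addition. It reasoned that the cost would come from twisting a conjugated chain into a small ring. The product was expected to lie above the open chain, with the conjugation of the amide and of the enol given up (the forecaster was mistaken about the enol, as the hydroxyl group still sits on a double bond in the ring). The forecaster argued that such a product should pull the saddle point toward the product side. The new bond was expected to be stretched against its final ring length yet inside a mere contact of the two atoms. For the barrier the forecaster expected a value above that of polar additions, and it thought the two substituents would take something off the value of an unsubstituted chain.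

Now the calculation, geometry before energy. As to the course of the closure, the path runs in one stage. The calculation gives a C7-O2 distance of 1.89 Å at the transition state, against a C7-O2 distance of 1.47 Å at the product end of the path. A word on definitions: the charges are IAO charges and the bond orders are of Wiberg's kind, in the IAO basis, at B3LYP-D3(BJ)/def2-SVP. At the saddle point the calculation gives C7-O2 with a bond order of 0.59 at the transition state, and C7-O2 has made 62% of its change in bond order. The three bonds of the old chain appear as C1-C7 with a bond order of 1.23, C3-C1 with a bond order of 1.38 and C3-O2 with a bond order of 1.23. For the two ends that meet, the calculation gives C7 with a charge of -0.31 e at the reactant end of the path and O2 with a charge of -0.47 e. At the saddle point it gives C7 with a charge of -0.07 e at the transition state and O2 with a charge of -0.45 e.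

The energies need a convention: what follows is electronic energy at M06-2X/def2-TZVP on geometries from B3LYP-D3(BJ)/def2-SVP in the gas phase wherever nothing else is named, with each barrier counted from the minimum at the reactant end of the path. The calculation gives a 69.5 kcal/mol barrier in electronic energy above the minimum at the reactant end of the path at M06-2X/def2-TZVP//B3LYP-D3(BJ)/def2-SVP in the gas phase. Across the functionals, the same saddle point gives a barrier in electronic energy above the minimum at the reactant end of the path in the gas phase of 68.1 kcal/mol at B3LYP-D3(BJ)/def2-SVP, 67.4 kcal/mol at ωB97M-V/def2-TZVP and 69.5 kcal/mol at M06-2X/def2-TZVP. For the step from end to end the calculation gives a reaction energy of 44.1 kcal/mol in electronic energy between the minima at the two ends of the path at M06-2X/def2-TZVP//B3LYP-D3(BJ)/def2-SVP in the gas phase.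

The verdicts follow, item by item. On the new bond, the blind forecast of 2.00 Å for C7-O2 at the transition state came out 0.11 Å too long, which counts as a hit. On the place of the saddle point, the blind forecast that the transition state would be late holds: the saddle point is late. On the height of the climb, the blind forecast of 42.0 kcal/mol for the barrier in electronic energy above the minimum at the reactant end of the path at M06-2X/def2-TZVP//B3LYP-D3(BJ)/def2-SVP in the gas phase came out 27.5 kcal/mol too low.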